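Let us draw both reactions and read off what sits on the reacting atoms. On the left of the board we have `[N-:2]=[N+:9]=[O:3].C1CC1[CH:6]=[CH2:1]>>C1CC1[C@@H:6]1[O:3][N:9]=[N:2][CH2:1]1`, and on the right we have `[N-:2]=[N+:9]=[O:3].COB(OC)[CH:6]=[CH2:1]>>COB(OC)[C@@H:6]1[O:3][N:9]=[N:2][CH2:1]1`. Each time the partner is `[N-:2]=[N+:9]=[O:3]`, and each time it adds across a terminal alkene. O3-C6 forms and N2-C1 forms, and C6-C1 and O3-N9 each drop to a single bond. The drawn product carries a five-membered ring made of C6, O3, N9, N2 and C1. C1 is a methylene end with no group on it in either drawing. The one change stands on C6, an atom that gains a bond. One drawing has a cyclopropyl ring there, the other a boron bearing two methoxy groups.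

What should that change do? From the structures one would expect positive character to build at C6 as the alkene is pulled toward the nitrogen end. The forecaster reasoned that a group able to carry this charge should bring the barrier down. It reasoned that the bent ring bonds of a cyclopropyl group would donate well and would also raise the filled orbital of the alkene. The forecaster thought the empty p orbital on boron would withdraw from the alkene and leave C6 less able to bear positive character. The two methoxy groups should blunt that pull, but the forecaster judged that the lost donation would still count. The forecaster concluded that the cyclopropyl member would have the lower barrier, and it guessed a size for the gap.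

The level is ωB97M-V/def2-TZVP//B3LYP-D3(BJ)/def2-SVP in the gas phase, the energies are given in electronic energy and a barrier is counted from the separated molecules, unless something else is named. On the direction of the effect, the blind forecast that the cyclopropyl member would have the lower barrier does not hold: the barrier in electronic energy above the separated molecules at ωB97M-V/def2-TZVP//B3LYP-D3(BJ)/def2-SVP in the gas phase for the cyclopropyl member, 27.8 kcal/mol, is higher than that for the dimethoxyboryl member, 25.9 kcal/mol. The blind forecast of 3.0 kcal/mol for the gap by which the cyclopropyl member would lie below the other, both barriers taken in electronic energy above the separated molecules at ωB97M-V/def2-TZVP//B3LYP-D3(BJ)/def2-SVP in the gas phase, came out 4.9 kcal/mol too large.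

Read along the pair, the barrier in electronic energy above the separated molecules at ωB97M-V/def2-TZVP//B3LYP-D3(BJ)/def2-SVP in the gas phase of the dimethoxyboryl member lies 1.9 kcal/mol below that of the cyclopropyl member.

Now we go to the saddle points. By bond order is meant the Wiberg bond order in the IAO basis, at B3LYP-D3(BJ)/def2-SVP. The group stands on C6. The bond to ask about is O3-C6, with N2-C1 beside it on the board. The cyclopropyl member shows 2.15 Å for O3-C6 and 1.97 Å for N2-C1 at the transition state of the cyclopropyl member. The dimethoxyboryl member shows 2.14 Å for O3-C6 and 1.94 Å for N2-C1 at the transition state of the dimethoxyboryl member. Set side by side, the two members are about the same in the O3-C6 distance, the mean share of their change in bond order that the two forming bonds have made and the synchronicity, all at the transition state. The transition state is central in both members.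

Where does the step end once the ring has closed? The reaction energy in electronic energy between the separate, relaxed molecules of the two sides at ωB97M-V/def2-TZVP//B3LYP-D3(BJ)/def2-SVP in the gas phase for the cyclopropyl member, -12.9 kcal/mol, is lower than that for the dimethoxyboryl member, -10.1 kcal/mol.

We finish with a second pair of barriers on the board: the barrier in electronic energy above the separated molecules at B3LYP-D3(BJ)/def2-SVP in the gas phase for the dimethoxyboryl member, 20.1 kcal/mol, is lower than that for the cyclopropyl member, 22.4 kcal/mol.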